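`CC(=O)OCC[S:5]C.C[CH:7](C)[Cl:9]`

S5 carries a methyl group and a two-carbon chain that ends at the single-bonded oxygen of the ester group. C7 carries two methyl groups, a hydrogen and Cl9. The reaction as drawn is `CC(=O)OCC[S:5]C.C[CH:7](C)[Cl:9]>>CC(=O)OCC[S@+:5](C)[CH:7](C)C.[Cl-:9]`.

As drawn, from left to right, this step is a bimolecular alkylation of a sulfide by an alkyl halide to a sulfonium salt.

In this step S5-C7 forms and C7-Cl9 breaks. On the right of the arrow S5 bears a formal positive charge, and Cl9 stands as a chloride ion.

From these structures one would expect a path of one stage, with a single saddle and no intermediate. The forecaster reasoned that the ions would lie above the neutral complex in energy. It expected a late transition state because of this. It expected C7-Cl9 to change before S5-C7. The forecaster reasoned that the two methyl groups on C7 would raise the barrier above that of a primary halide. It argued that the neutral partners would face a charge separation on the way to an ion pair.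

The path comes next, and two conventions go with it. The level is B3LYP-D3(BJ)/ma-def2-SVP (with p functions on hydrogen) in a conductor-like polarizable continuum model of acetonitrile and the energies are given in electronic energy, unless something else is named; a barrier is counted from the complex of the two partners; the geometries were optimised in that medium too. For the bonds, charges are IAO charges and bond orders are Wiberg bond orders in the IAO basis.

How many stages does the path have? The blind forecast that the path would run in one stage holds: the path has a single stage.

Where does the transition state lie? The transition state lies at 47% of the stretch of the path in which the bonds change. The atoms to look at there are S5, C7 and Cl9. 47% into the stretch of the path in which the bonds change, the electronic energy at B3LYP-D3(BJ)/ma-def2-SVP (with p functions on hydrogen) in a conductor-like polarizable continuum model of acetonitrile stands at 18.3 kcal/mol above the complex of the two partners; S5-C7 is 2.66 Å long (bond order 0.29), C7-Cl9 is 2.59 Å long (0.30).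

How high is the barrier? The calculation gives a barrier of 26.8 kcal/mol in electronic energy above the complex of the two partners at ωB97M-V/def2-TZVP//B3LYP-D3(BJ)/ma-def2-SVP (with p functions on hydrogen) in a conductor-like polarizable continuum model of acetonitrile. Beside it stands a barrier of 18.3 kcal/mol in electronic energy above the complex of the two partners at B3LYP-D3(BJ)/ma-def2-SVP (with p functions on hydrogen) in a conductor-like polarizable continuum model of acetonitrile. The blind forecast of 27.0 kcal/mol for the barrier in electronic energy above the complex of the two partners at B3LYP-D3(BJ)/ma-def2-SVP (with p functions on hydrogen) in a conductor-like polarizable continuum model of acetonitrile was 8.7 kcal/mol too high.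

How far have the bond changes come at the transition state? The blind forecast that the transition state would be late does not hold: judged by how far the bond changes have come at the transition state, 49% on average (under 40% early, over 60% late), the transition state is central; the per cent of the stretch says where it lies on the way, which is another measure.

Do S5-C7 and C7-Cl9 change together, or one after the other? The blind forecast that C7-Cl9 would change before S5-C7 along the path holds: along the path C7-Cl9 changes before S5-C7. C7-Cl9 reaches half of its change at 35% of the stretch of the path in which the bonds change, and S5-C7 reaches half of its change at 61% of that stretch.

On the far side of the saddle the two bonds to read are again S5-C7 and C7-Cl9. 99% into the stretch of the path in which the bonds change, the electronic energy at B3LYP-D3(BJ)/ma-def2-SVP (with p functions on hydrogen) in a conductor-like polarizable continuum model of acetonitrile stands at 3.9 kcal/mol above the complex of the two partners; S5-C7 is 2.04 Å long (bond order 0.83), C7-Cl9 is 3.16 Å long (0.02).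

The point at 99% of that stretch is not the path's end: its energy stands 8.6 kcal/mol above the minimum at the product end of the path. In the calculation the step has a reaction energy in electronic energy between the minima at the two ends of the path at B3LYP-D3(BJ)/ma-def2-SVP (with p functions on hydrogen) in a conductor-like polarizable continuum model of acetonitrile that comes to -4.7 kcal/mol.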